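Which bonds form and which break in these two cases? Here is the first reaction, `O[CH:7]=[O:5].[H]/[N:12]=[N:3]/N>>N[N:3]1[O:5][CH:7](O)[NH:12]1`, and here is the second, `[H]/[N:11]=[N:8]\OC.C[NH:10]C>>CO[NH:8][NH:11][N:10](C)C`.

You have two bonds to form in the first reaction and none to break. The new bonds are N12-C7 and N3-O5. Start on the left of the drawing with formic acid. Its carbon, C7, carries one hydrogen, a hydroxyl group and a double bond to O5. Its partner is a chain of three nitrogens. N12 carries one hydrogen and a double bond to N3, and N3 carries the amino group that ends the chain. Each end of the nitrogen double bond takes one end of the carbon-oxygen double bond: N12 goes to the carbon and N3 goes to the oxygen. C7-O5 drops to a single bond. N3-N12 drops to a single bond as well. What stands on the right is one molecule with a ring of four atoms, running N3, O5, C7, N12 and back to N3. That ring holds two nitrogens, one oxygen and one carbon. C7 now has four single bonds: to O5, to N12, to its hydroxyl group and to its hydrogen. O5 started with a double bond to C7 and now sits between C7 and N3. N12 keeps its hydrogen, and N3 keeps the amino group, which hangs outside the ring. Follow each hydrogen through the drawing and you find it on the atom where it began: none of them changes partner.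

The second reaction has a different tally: two bonds form and one breaks. The new bonds are N8-H10 and N10-N11, and the bond that breaks is N10-H10. One molecule on the left holds a nitrogen-nitrogen double bond and a methoxy group. N11 carries one hydrogen and a double bond to N8, and N8 carries the methoxy group through its oxygen. The other molecule is dimethylamine, whose nitrogen N10 carries two methyl groups and H10. Read the change as the amine adding across the double bond. H10 leaves N10 and goes to N8, while N10 itself, with both methyl groups, goes to N11. N8-N11 drops to a single bond. What stands on the right is one open chain of three nitrogens, N8, N11 and N10 in that order. N8 now bears the methoxy group and the former H10, N11 still bears its own hydrogen, and N10 bears the two methyl groups. That product has no ring at all. The ring belongs to the way there: at the transition state the reacting atoms form a ring of four atoms, and here they are N8, N11, N10 and H10. One of those four atoms is a hydrogen.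

Where are the two alike? Each drawing holds three nitrogens, and in each a double bond between two of them ends as a single bond. Each of those two nitrogens takes one new partner. In each, one end of that double bond carries a hydrogen and the other end carries a group, amino in the first reaction and methoxy in the second. The transition states of both hold a ring of four reacting atoms.

Now the contrasts. What adds across the nitrogen double bond is a carbon-oxygen double bond in the first reaction and a nitrogen-hydrogen single bond in the second. The first ends in a ring, the second in a chain. Count the atoms other than hydrogen and you get six in the first drawing and seven in the second. The second drawing has three methyl groups, counting the one in the methoxy group, and the first has none. The first drawing has two oxygens, both from the acid, and the second has one. In the first reaction the hydroxyl group and the amino group stand beside the change. In the second, the methoxy group and the methyl groups stand aside in the same way.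

Put the two drawings next to each other: in the second reaction a hydrogen is among the atoms whose bonds form or break, in the first reaction none is; both start from two molecules and end as one; the two are paired because their electronic barriers lie within 5.0 kcal/mol, their heavy atoms within three, they share no molecule and are not of one class.

The level is ωB97M-V/def2-TZVP on geometries from B3LYP-D3(BJ)/def2-SVP in the gas phase throughout; each barrier is counted from the separated molecules. Zero-point and thermal terms come from a frequency calculation at B3LYP-D3(BJ)/def2-SVP, at 298.15 K.

Begin with formic acid and the chain of three nitrogens closing their ring of four, then turn to dimethylamine adding across the double bond of its methoxy partner.

The first reaction's barrier in kcal/mol: electronic energy 60.6; with zero-point energy 62.2; enthalpy 61.0; free energy (harmonic, 1 atm) 74.1; free energy (low modes after Grimme, 1 M) 72.3. The second reaction's barrier in kcal/mol: electronic energy 61.9; with zero-point energy 60.9; enthalpy 60.2; free energy (harmonic, 1 atm) 72.6; free energy (low modes after Grimme, 1 M) 71.2.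

Moving the standard state from 1 atm to 1 M lowers both free-energy barriers by 1.9 kcal/mol at 298.15 K (RT ln 24.46): in each reaction two molecules become one saddle point. Apart from the standard state, the last step moves the first reaction's barrier by about +0.1 and the second's by about +0.4 kcal/mol: the low modes' treatment after Grimme.

The second reaction's barrier is the higher by 1.3 kcal/mol in electronic energy and the lower by 1.1 kcal/mol in free energy (low modes after Grimme, 1 M): the two have changed places. Zero-point energy gives +2.6, the step to enthalpy -0.5, the step to free energy +0.7 and the last step -0.4 kcal/mol to the first reaction's barrier less the second's: in sum +2.4 kcal/mol, from -1.3 kcal/mol in electronic energy to +1.1 kcal/mol in free energy (low modes after Grimme, 1 M); a plus raises the first reaction's barrier against the second's. Of the four steps zero-point energy moves the gap most; in 57 of every 100 pairs of this kind (a hydrogen at the changing bonds in one reaction alone; both from two molecules to one) drawn as this one is, computed alike, in which one step leads at all, the same step leads. With zero-point energy the second reaction's barrier changes by -1.0 and the first reaction's by +1.6 kcal/mol: the lower step, by 2.6 kcal/mol, is the second reaction's.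

N10-H10 breaks in the second reaction, and it is the bond that ties H10 to the nitrogen of dimethylamine on the left side of the drawing. The first reaction has five modes above 2,500 cm-1 in the two separate molecules and five at the saddle point; the second has eleven and ten; in both the first count equals the number of bonds to hydrogen atoms; N10-H10, the one bond to hydrogen that breaks in the second reaction, stands beside one such mode that is missing at its saddle point; the first reaction has no bond to hydrogen that breaks and keeps every such mode.

Go back to the two drawings and sort the stretches of the bonds to hydrogen from everything else: the first reaction's zero-point step has -0.1 from the modes above 2,500 cm-1 and +1.7 kcal/mol from all other modes together, the second's -4.4 and +3.4 kcal/mol: the part of the modes above 2,500 cm-1 is the lower in the second reaction, by 4.3 kcal/mol.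

Our own pair has one hydrogen passing from nitrogen to nitrogen, in the second reaction, and as in 67 of 100 pairs of this kind, the reaction with a hydrogen among the atoms whose bonds form or break has the lower zero-point step; this share is counted over all pairs of the kind, and asks only which zero-point step is the lower. The modes above 2,500 cm-1 are the stretches of the bonds to hydrogen; in the second reaction the hydrogen whose bond breaks has no such stretch at the saddle point, and that stretch's zero-point energy comes off the barrier; of the 4.3 kcal/mol that the modes above 2,500 cm-1 put between the two zero-point steps, all other modes together take back 1.7 kcal/mol.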